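The bonds to make and break can be read off the drawn reaction, `CC/C(C)=C(/[NH+:9]1CCC1)[O-:1].[OH2:3]>>CC/C(C)=C(/[N:9]1CCC1)[OH:1].[OH2:3]`. H9-O3 and O1-H3 form; H9-N9 and O3-H3 break.

The step drawn here, read from left to right, is a proton transfer step of an addition of a nitrogen nucleophile to a heterocumulene (the proton moves in the zwitterion over one relay molecule).

Partner A is `CC/C(C)=C(\[O-:1])[NH+:9]1CCC1`, which bears O1, H9 and N9, and partner B is `[OH2:3]`, which bears O3 and H3.

Look at partner A as drawn. It carries a four-membered ring. N9 is the ring nitrogen, with the formal positive charge and H9 on it. O1 holds the formal negative charge. O1 and N9 sit on one carbon, and that carbon is double-bonded to a carbon bearing a methyl and an ethyl group. Partner B is one water molecule, and it serves as the relay: O3 gives H3 to O1 and takes H9 from N9. On the product side N9 is neutral, O1 carries the former H3, and O3 carries the former H9.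

Charges are IAO charges and bond orders are Wiberg bond orders in the IAO basis, at B3LYP-D3(BJ)/ma-def2-SVP (with p functions on hydrogen).

Several things are open here. How far has each of the four bonds come at the transition state? Does the water give away H3 at the same pace as it takes up H9? Which partner gives up charge on the way, and what does it cost to bend each partner into shape?

The optimised saddle point has lengths of 1.51 Å for H9-O3 and 1.11 Å for O1-H3 and 1.10 Å for H9-N9 and 1.34 Å for O3-H3 at the transition state, and it carries a single imaginary frequency of 355i cm-1. Take the two bonds to H3: O1-H3 has made 60% of its change in bond order at the transition state, and O3-H3 has made 57% of its change in bond order. Now the two bonds to H9: H9-O3 has made 23% of its change in bond order, and H9-N9 has made 22% of its change in bond order. Across the two pairs, at the transition state, O1-H3 is further along than H9-N9, and at the transition state, H9-O3 is less advanced than O3-H3. As for the motion over the saddle, O3-H3 makes up 55% of the stretching of the four forming and breaking bonds in the imaginary mode, and H9-N9 makes up 4% of the stretching of the four forming and breaking bonds in the imaginary mode. On average the four forming and breaking bonds stand at 41% of their change in bond order at the transition state, and the transition state is central.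

Charge comes next: partner A has given up 0.22 e of charge at the transition state, and partner B has taken up 0.22 e of charge at the transition state. The water oxygen has a charge of -0.78 e on O3 at the reactant end of the path beside a charge of -0.88 e on O3 at the transition state.

Now the energy. The level is ωB97M-V/def2-TZVP//B3LYP-D3(BJ)/ma-def2-SVP (with p functions on hydrogen) in a conductor-like polarizable continuum model of water, the energies are given in electronic energy and a barrier is counted from the complex of the two partners, unless something else is named; the geometries were optimised in that medium too. Bending each partner into shape has a price: the electronic distortion energy of partner A at B3LYP-D3(BJ)/ma-def2-SVP (with p functions on hydrogen) in a conductor-like polarizable continuum model of water, 9.3 kcal/mol, is smaller than that of partner B, 39.8 kcal/mol. The two bent partners then meet with an electronic interaction energy of -48.6 kcal/mol between the two distorted partners at the transition state at B3LYP-D3(BJ)/ma-def2-SVP (with p functions on hydrogen) in a conductor-like polarizable continuum model of water.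

How high is the climb? The calculation gives a barrier that comes to 6.5 kcal/mol in electronic energy above the complex of the two partners at ωB97M-V/def2-TZVP//B3LYP-D3(BJ)/ma-def2-SVP (with p functions on hydrogen) in a conductor-like polarizable continuum model of water. And where does the step end? It comes out at a reaction energy that comes to -4.8 kcal/mol in electronic energy between the minima at the two ends of the path at ωB97M-V/def2-TZVP//B3LYP-D3(BJ)/ma-def2-SVP (with p functions on hydrogen) in a conductor-like polarizable continuum model of water.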